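A: What the forecaster could see was this reaction: `S1(=O)(=O)C[C@H](c2c1cc(C(N=C(N)N)=O)c(C)c2)[NH2+:2][C@:5](OC(C)(C)C)([O-:7])Oc1ccccc1.c1c[c:4](=[O:8])[nH:3]cc1>>[OH:7][C@:5](Oc1ccccc1)([NH:2][C@@H]1CS(=O)(c2c1cc(c(C(=O)N=C(N)N)c2)C)=O)OC(C)(C)C.[n:3]1cccc[c:4]1[OH:8]`. It also saw which bonds change, and it saw no number of the calculation.

B: What can anyone read off those structures?

A: In the substrate N2 carries a positive charge and two hydrogens, H2 among them, and O7 on C5 carries a negative charge. C5 also bears a phenoxy oxygen and a tert-butoxy oxygen. The pyridone has H3 on N3, and O8 is the carbonyl oxygen on C4. Two bonds form, O7-H3 and H2-O8, and two break, N2-H2 and N3-H3.

B: What kind of step is that?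

A: The drawing shows a proton relay by way of 2-pyridone that turns a zwitterionic tetrahedral adduct into the neutral form.

B: How did the forecaster reason toward a barrier?

A: The forecaster reasoned that nothing in the gas phase would stabilise the charge separation in the substrate. It argued that the alkoxide at O7 should be extremely basic and the ammonium at N2 strongly acidic. It concluded that neutralising both should release a great deal of energy and that the barrier should be low. That barrier would mainly be the cost of compressing weak contacts and moving the heavy atoms slightly.

B: Where did it put the two hydrogens?

A: The forecaster expected H3 to move first, because the alkoxide pull should be the strongest driving force. H2 would then follow. H3 should sit mostly on O7 at the saddle. H2 should sit a bit closer to N2 than to O8. The forming H2-O8 bond would therefore stay noticeably longer than O7-H3.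

B: Now the calculation. How high does the barrier lie?

A: Values are gas-phase electronic energy, counted from the path's first minimum; at the reactant end the molecules form one complex. Both energies and geometries were produced by a neural network potential named OrbMol v2. The calculation returns a 5.1 kcal/mol barrier. The blind forecast of 2.5 kcal/mol for the barrier lies 2.6 kcal/mol under the calculated value. One arrangement and conformer of the partners was followed, and a lower one may exist.

B: How do the products compare?

A: The step comes with a -2.9 kcal/mol reaction energy between the path's two minima, where the products remain together as one complex. At this level and between these minima, the step releases less energy than the forecaster expected.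

B: Then the transition state. What do the bonds look like there?

A: Bond orders are of Wiberg's kind, computed with GFN2-xTB. The breaking bonds show N2-H2 with a bond order of 0.52 in the transition structure and N3-H3 with a bond order of 0.42. The forming bonds show O7-H3 with a bond order of 0.45 and H2-O8 with a bond order of 0.35. The two carbon-oxygen bonds on the list show C5-O7 with a bond order of 1.14 and O8-C4 with a bond order of 1.33.

B: And the lengths of the breaking bonds?

A: On the substrate's side the optimised structures have N2-H2 measuring 1.05 Å at the path's start and N2-H2 measuring 1.21 Å at the saddle point. On the pyridone's side they have N3-H3 of length 1.05 Å at the reactant end and N3-H3 measuring 1.29 Å at the saddle. N3-H3 at the saddle point, 1.29 Å, is longer than N2-H2, 1.21 Å.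

B: What about the bond to O7?

A: Here the structures give O7-H3 measuring 1.00 Å at the product end of the path and O7-H3 measuring 1.19 Å at the saddle. The guess of 1.12 Å for O7-H3 is 0.07 Å shorter than the calculated value.

B: And the bond to O8?

A: For this one the structures give H2-O8 at 1.00 Å in the path's last minimum and H2-O8 measuring 1.29 Å at the transition state. The forecast of 1.40 Å for H2-O8 is 0.11 Å longer than the calculated value. The potential imitates ωB97M-V/def2-TZVPD. A correction fitted to DFT on similar steps lowered the energy of the saddle point by three tenths of a kcal/mol. Zero-point energy is left out of the electronic energies, while a hydrogen moves in this step.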